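`[N-:9]=[N+:7]=[O:8].COC[CH:5]=[C:6](C)C>>COC[C@@H:5]1[O:8][N:7]=[N:9][C:6]1(C)C`

`[N-:9]=[N+:7]=[O:8].CCO[CH:5]=[C:6](C)C>>CCO[C@H:5]1[O:8][N:7]=[N:9][C:6]1(C)C`

Each of the two reactions drawn here, read from left to right, is a 1,3-dipolar cycloaddition of nitrous oxide to an alkene.

One thing differs between the two drawings: the group on C5. The methoxymethyl member has a methoxymethyl group there, with C5 joined to a methylene carbon and the ether oxygen attached to that methylene. The ethoxy member has an ethoxy group there, with C5 joined straight to the ether oxygen. In both members the changed group stands directly on a reacting atom: C5 is one end of a new bond.

The rest is common to both. Nitrous oxide is the three-atom chain N9, N7, O8, drawn with two double bonds, a formal negative charge on N9 and a formal positive charge on N7. In the alkene, C5 and C6 share the double bond; C5 has one hydrogen and C6 has two methyl groups. Two bonds form: O8-C5 and N9-C6. C5-C6 drops to a single bond, and O8-N7 drops to a single bond. No bond breaks outright as drawn.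

Each product is a neutral ring of five atoms, running C5, O8, N7, N9, C6 and back to C5, with a double bond between N7 and N9. C6 still carries its two methyl groups. C5 carries its hydrogen and the changed group, and is now bonded to the ring oxygen O8.

Every barrier below is computed at B3LYP-D3(BJ)/def2-SVP in the gas phase; a barrier means, for both members, the height above the separated molecules; the geometries come from B3LYP-D3(BJ)/def2-SVP for both kinds of energy, the harmonic frequencies from the same level; no lower barrier is named where the two lie within 1.0 kcal/mol; the free energies are for 298.15 K, each molecule taken as an ideal gas at 1 atm; at the saddle point the two molecules move as one: of two molecules' translation and rotation only one molecule's is left, and the free energy counts that loss where the electronic energy does not.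

The methoxymethyl member's barrier stands at 23.5 kcal/mol and the ethoxy member's at 19.8 kcal/mol in electronic energy: the two lie 3.7 kcal/mol apart, and the ethoxy member has the lower barrier.

In free energy one finds a barrier of 36.1 kcal/mol for the methoxymethyl member and of 32.2 kcal/mol for the ethoxy member, a gap of 3.9 kcal/mol with the ethoxy member as the lower.

With the change of the kind of energy the methoxymethyl member's barrier moves by +12.6 kcal/mol and the ethoxy member's by +12.4 kcal/mol; taken as the ethoxy member's barrier less the methoxymethyl member's, the gap is -3.7 kcal/mol in electronic energy and -3.9 kcal/mol in free energy, a move of 0.2 kcal/mol.

Among 214 counted pairs that 201 reactions of the class form, barriers move by 12.1 kcal/mol in the median, gaps by 0.3 kcal/mol, each taken without its sign; in eight of ten pairs the gap moves by 0.7 kcal/mol at most; the order that is called in electronic energy, in 120 pairs, stands in free energy in 103, is turned round in none and is too close to call in 17; this pair is among those counted.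

Should a further pair of this class come up, the gap in free energy is usually found within 0.7 kcal/mol of the gap in electronic energy; against a gap's 0.3 kcal/mol, a barrier's own median move is 12.1 kcal/mol: twice as much or more; how true the harmonic treatment is lies outside these numbers.

With 0.2 kcal/mol, the move of this pair's gap lies within the allowance of 0.7 kcal/mol; the pair's order holds: the ethoxy member has the lower barrier in electronic energy and in free energy.

How often such an estimate holds was counted on some computed cases of the class; for further cases it may hold less often.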